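A: Take `C[C@@H:7]1[N:6]=[N:1][CH2:3][CH:2]=[C:9]1Cl`, a six-membered ring. Chlorine sits on C9, which is double-bonded to C2 and single-bonded to C7. C7 carries the methyl group and is bonded to N6, C3 is a methylene bonded to N1, and N1 and N6 are joined by a double bond. In `C[C@H:7]1[N:6]=[N:1][CH2:3][CH:2]=[C:9]1C1OCCO1` the dioxolanyl group stands on C9 in place of the chlorine.

B: What has to change in the ring?

A: C7-N6 breaks and C3-N1 breaks, and dinitrogen leaves. C7-C9 rises to a double bond, C2-C3 rises to a double bond, N1-N6 rises to a triple bond, and C9-C2 drops to a single bond. The varied group therefore sits on a carbon of the reacting chain, right beside C7, where a bond breaks.

B: What would one expect from the structures alone?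

A: The forecaster reasoned that the lone pairs of chlorine could reach into the extended pi system of the developing diene. That should give the transition state a small extra stabilization. The forecaster argued that the dioxolanyl group would have no pi electrons to offer. The forecaster expected the chloro member to have the lower barrier, and it guessed a figure for the gap.

B: Then the energies.

A: What follows is electronic energy at ωB97M-V/def2-TZVP on geometries from B3LYP-D3(BJ)/def2-SVP in the gas phase wherever nothing else is named, with each barrier counted from the reactant at its lowest located minimum. On the order of the two members, the blind forecast that the chloro member would have the lower barrier holds: the barrier in electronic energy above the reactant at its lowest located minimum at ωB97M-V/def2-TZVP//B3LYP-D3(BJ)/def2-SVP in the gas phase for the 1,3-dioxolan-2-yl member, 12.5 kcal/mol, is higher than that for the chloro member, 11.1 kcal/mol. The blind forecast of 1.5 kcal/mol for the gap by which the chloro member would lie below the other, both barriers taken in electronic energy above the reactant at its lowest located minimum at ωB97M-V/def2-TZVP//B3LYP-D3(BJ)/def2-SVP in the gas phase, came out 0.1 kcal/mol too large, which counts as a hit.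

B: And stated directly, from one member to the other?

A: In the calculation, the barrier in electronic energy above the reactant at its lowest located minimum at ωB97M-V/def2-TZVP//B3LYP-D3(BJ)/def2-SVP in the gas phase of the 1,3-dioxolan-2-yl member lies 1.4 kcal/mol above that of the chloro member.

B: Now the transition states. The group stands on C9, and C7 is its neighbour. Then C7-N6 is the bond to ask about.

A: The bond orders are of Wiberg's kind, in the IAO basis, at B3LYP-D3(BJ)/def2-SVP. The two members are about the same in the C7-N6 distance, the mean share of their change in bond order that the two breaking bonds have made and the synchronicity, all at the transition state.

B: And C3-N1, at the methylene end of the ring?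

A: For that bond, C3-N1 at the transition state of the 1,3-dioxolan-2-yl member, 1.83 Å, is longer than that bond at the transition state of the chloro member, 1.79 Å.

B: How do the two breaking bonds compare inside each member?

A: C3-N1 at the transition state of the chloro member, 1.79 Å, is shorter than C7-N6, 1.86 Å. As for progress, C7-N6 and C3-N1 are about equally far along at the transition state of the chloro member. Turning to the other member, C7-N6 at the transition state of the 1,3-dioxolan-2-yl member, 1.85 Å, and C3-N1, 1.83 Å, are about the same, and at the transition state of the 1,3-dioxolan-2-yl member, C7-N6 and C3-N1 are about equally far along.

B: Where on the path does the saddle point lie?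

A: The transition state is early in both members.

B: And where does the step end?

A: The reaction energy in electronic energy between the separate, relaxed molecules of the two sides at ωB97M-V/def2-TZVP//B3LYP-D3(BJ)/def2-SVP in the gas phase for the chloro member, -38.3 kcal/mol, is lower than that for the 1,3-dioxolan-2-yl member, -31.8 kcal/mol.

B: What do the barriers look like with the method that supplied the geometries?

A: There, the barrier in electronic energy above the reactant at its lowest located minimum at B3LYP-D3(BJ)/def2-SVP in the gas phase for the chloro member, 8.3 kcal/mol, and that for the 1,3-dioxolan-2-yl member, 9.2 kcal/mol, are about the same.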